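What becomes of this diazo compound with an imine beside it, and which atoms take part? Let us start from the groups as they are drawn in the whole reaction: `CC[C:1](/[CH:5]=[N:2]/c1ccc(C(=O)OC)cc1)=[N+:7]=[N-:4]>>CC[c:1]1[cH:5][n:2](-c2ccc(C(=O)OC)cc2)[n:4][n:7]1`. As drawn, from left to right, this step is a ring closure of an alpha-diazoimine to a 1,2,3-triazole. An ethyl group sits on C1, the carbon of the diazo unit. The diazo unit runs on from C1 through N7, which carries the formal positive charge, to N4, the terminal nitrogen, which carries the formal negative charge. C5 is the imine carbon and bears a single hydrogen. N2 is the imine nitrogen, and on it stands a benzene ring with a methyl ester group in the para position.

The left side is one open-chain molecule, and the right side is one molecule as well: a triazole with the same atoms as the reactant. Its five-membered ring is made up of C1, C5, N2, N4 and N7. The new bond is N2-N4, which joins the imine nitrogen to the terminal nitrogen of the diazo unit and closes the ring. No link between two atoms is gone on the product side. In the drawn product, N2-C5 and C1-N7 drop to single bonds and C5-C1 gains double-bond character. The product is drawn with no formal charges on N7 and N4. The ethyl group ends up on the ring carbon C1, and the ester-bearing benzene ring on the ring nitrogen N2.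

Geometries, harmonic frequencies and energies are all computed at B3LYP-D3(BJ)/def2-SVP in the gas phase; the class is one in which one molecule becomes another; each reaction energy is the difference between the minima at the two ends of the path: what the product side has, less what the reactant side has. A correction of +2.1 kcal/mol leads from this step's reaction energy of -19.8 kcal/mol in electronic energy to -17.7 kcal/mol with zero-point energy. Every vibration keeps some energy even at absolute zero, its zero-point energy, and the correction is the change of that energy; no molecule is gained or lost here, so the correction reflects stiffer or softer vibrations, not more or fewer of them. For the 676 computed steps of whatever class in which one molecule becomes another, the largest with 25 non-hydrogen atoms, the median correction is +0.5 kcal/mol, four in five from -1.0 kcal/mol to +2.1 kcal/mol; so the rule by the count of molecules reads, for a step of no known class: its electronic reaction energy unchanged, with 1.6 kcal/mol as the margin. In this one class 39 steps are counted: median correction +2.0 kcal/mol, four fifths of them between +2.0 kcal/mol and +2.2 kcal/mol; the step told here stands inside that range. On a further step of the class the estimate of the reaction energy with zero-point energy is its electronic reaction energy plus 2.0 kcal/mol, with a margin of 0.2 kcal/mol, and at least four in five of the counted corrections lie that near the median; what the margin covers is the correction's spread, not the error of a reaction energy. On this step the rule by the count of molecules adds nothing: -19.8 kcal/mol against -17.7 kcal/mol computed, 2.1 kcal/mol apart, outside the count's margin of 1.6 kcal/mol. By the class's rule the estimate is -19.8 kcal/mol plus 2.0 kcal/mol, or -17.8 kcal/mol: a gap of 0.1 kcal/mol to the computed -17.7 kcal/mol, inside that rule's margin of 0.2 kcal/mol; the nearer estimate is the class's.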